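Start with what the forecaster had in front of it, and with what it lacked. It could see the drawn structures, the bonds that change, the level and the medium. It could see no number of the calculation: no energy, no length, no charge. Sit in that seat for a moment and read the step as it was drawn: `C[C:1]1(C)[CH:6]=[CH:8][CH:4]=[C:7](c2ccccn2)[S:5]1>>C[C:1](C)=[CH:6]/[CH:8]=[CH:4]\[C:7](c1ccccn1)=[S:5]`

What can you read off the left side? There is a six-membered ring that holds one sulfur atom. S5 stands between C1 and C7. C1 is the saturated ring carbon and carries two methyl groups. C7 carries a pyridyl group, and C6, C8 and C4 carry one hydrogen each. What about the right side? The ring is gone, S5 stays on C7, and C1 stands at the end of an open chain with its two methyl groups.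

The step drawn here, read from left to right, is a six-electron ring opening of a 2H-thiopyran, in which the bond from sulfur to the saturated ring carbon breaks, to an open-chain thiocarbonyl compound with a cis middle double bond.

Which bonds have to change for that? S5-C1 breaks. S5-C7 rises to a double bond, C1-C6 rises to a double bond, and C8-C4 rises to a double bond. C6-C8 drops to a single bond, and C4-C7 drops to a single bond as well.

So what might somebody make of this with only a pencil? The forecaster reasoned that the two methyl groups on C1 should lower the barrier, because C1 would end up as an alkene carbon bearing two alkyl groups. The pyridyl group on C7 was expected to conjugate with the forming thiocarbonyl and to help the transition state. The forecaster argued that a carbon-sulfur double bond was weak, so the open form should lie above the ring. It reasoned that a step going uphill in this way would have a transition state resembling the product, with the breaking bond already long and the new pi system largely developed. The forecaster guessed a value for the barrier and a distance for S5-C1 at the transition state, and it expected a late position on the path.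

Now turn to the calculation. What does the path look like from end to end? The path runs in one stage. For the energies, keep in mind that unless something else is named, an energy here is an electronic energy at ωB97M-V/def2-TZVP on geometries from B3LYP-D3(BJ)/def2-SVP in the gas phase and a barrier is counted from the reactant at its lowest located minimum. The step as a whole carries a reaction energy that comes to 20.3 kcal/mol between the reactant and the product, each at its lowest located minimum, in electronic energy at ωB97M-V/def2-TZVP//B3LYP-D3(BJ)/def2-SVP in the gas phase.

And how high is the pass between the two ends? The calculation gives a 32.8 kcal/mol barrier above the reactant at its lowest located minimum, in electronic energy at ωB97M-V/def2-TZVP//B3LYP-D3(BJ)/def2-SVP in the gas phase. The blind forecast of 27.0 kcal/mol for the barrier in electronic energy above the reactant at its lowest located minimum at ωB97M-V/def2-TZVP//B3LYP-D3(BJ)/def2-SVP in the gas phase proved 5.8 kcal/mol too low.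

Next, look at the bond that breaks. How far does it stretch on the way up? The path opens with an S5-C1 distance of 1.86 Å at the reactant end of the path, and the saddle point has an S5-C1 distance of 2.62 Å at the transition state. The forecast of 2.35 Å for S5-C1 proved 0.27 Å too short.

Before you look at the electrons, note that bond orders are Wiberg bond orders in the IAO basis and charges are IAO charges, at B3LYP-D3(BJ)/def2-SVP. Where does the charge go as the ring opens? The reactant has S5 with a charge of 0.13 e at the reactant end of the path beside C1 with a charge of -0.01 e. The transition state has S5 with a charge of -0.12 e at the transition state beside C1 with a charge of 0.13 e.

How far have the bonds come at that point? The optimised structure shows a bond order of 1.45 for S5-C7, a bond order of 1.45 for C1-C6 and a bond order of 1.45 for C8-C4. The bonds drawn double in the ring show a bond order of 1.37 for C6-C8 and a bond order of 1.34 for C4-C7. The bond that breaks shows a bond order of 0.28 for S5-C1, and S5-C1 has made 73% of its change in bond order.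

Where on the path does that place the saddle point? The blind forecast that the transition state would be late holds: the transition state is late.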